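`COC(=O)c1ccc([C:1]2=[C:8](Cl)[C:2](=O)[C:6](=[O:3])[N:4]2C)cc1`

A: Begin with the five-membered ring as drawn. N4 carries a methyl group and sits between C1 and C6. C6 is a carbonyl carbon with O3 on it, and its neighbour C2 is a second carbonyl carbon. C8 bears the chlorine and stands between C2 and C1. C1 holds the aryl ring, and that ring carries the methyl ester group.

B: So C6 has nitrogen on one side and a carbonyl carbon on the other. What does the step do with it?

A: The reaction as drawn runs `COC(=O)c1ccc([C:1]2=[C:8](Cl)[C:2](=O)[C:6](=[O:3])[N:4]2C)cc1>>COC(=O)c1ccc(/[C:1]([C:8](Cl)=[C:2]=O)=[N:4]\C)cc1.[C-:6]#[O+:3]`.

B: Which bonds go?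

A: N4-C6 breaks, and C6-C2 breaks. So C6 leaves the ring with O3 as carbon monoxide, and the remaining atoms form an open chain. As drawn, from left to right, this step is a loss of carbon monoxide from a pyrrole-2,3-dione to an imidoylketene.

B: What becomes of the atoms left behind?

A: In the drawn product, N4-C1 rises to a double bond, C8-C1 drops to a single bond, and C2-C8 rises to a double bond, while C6-O3 rises to a triple bond in the departing carbon monoxide. The methyl group stays on N4 and the chlorine stays on C8.

B: Then the open questions are these. How high is the saddle point between the two ends? Does that number move when the level changes on the same geometries? And where does the step end in energy?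

A: For the energies, barriers are counted from the reactant at its lowest located minimum; unless something else is named they are given in electronic energy, in the gas phase, at ωB97M-V/def2-TZVP//B3LYP-D3(BJ)/def2-SVP. The calculation gives a barrier in electronic energy above the reactant at its lowest located minimum at ωB97M-V/def2-TZVP//B3LYP-D3(BJ)/def2-SVP in the gas phase that comes to 47.4 kcal/mol.

B: That is one number for one saddle point. What do the other levels say?

A: The barrier in electronic energy above the reactant at its lowest located minimum in the gas phase, always with the saddle point and the minima on both sides as optimised at B3LYP-D3(BJ)/def2-SVP, comes to 50.4 kcal/mol at B3LYP-D3(BJ)/def2-SVP, 48.8 kcal/mol at B3LYP/6-31G(d), 50.4 kcal/mol at M06-2X/6-31G(d), 51.2 kcal/mol at ωB97X-D/6-311+G(d,p) and 47.4 kcal/mol at ωB97M-V/def2-TZVP.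

B: Now set each against the level of the geometries themselves, one at a time.

A: Set against B3LYP-D3(BJ)/def2-SVP, B3LYP/6-31G(d)//B3LYP-D3(BJ)/def2-SVP lowers the barrier, counted from the reactant at its lowest located minimum, by 1.6 kcal/mol, both in electronic energy in the gas phase.

B: The next?

A: Set against B3LYP-D3(BJ)/def2-SVP, M06-2X/6-31G(d)//B3LYP-D3(BJ)/def2-SVP moves the barrier, counted from the reactant at its lowest located minimum, by 0.0 kcal/mol, which counts as about the same, both in electronic energy in the gas phase.

B: And the remaining one?

A: Set against B3LYP-D3(BJ)/def2-SVP, ωB97X-D/6-311+G(d,p)//B3LYP-D3(BJ)/def2-SVP moves the barrier, counted from the reactant at its lowest located minimum, by 0.8 kcal/mol, which counts as about the same, both in electronic energy in the gas phase.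

B: Where does the step lead?

A: The calculation arrives at a reaction energy in electronic energy between the minima at the two ends of the path at B3LYP-D3(BJ)/def2-SVP in the gas phase that comes to 42.8 kcal/mol. It likewise returns a reaction energy in electronic energy between the minima at the two ends of the path at ωB97M-V/def2-TZVP//B3LYP-D3(BJ)/def2-SVP in the gas phase that comes to 33.9 kcal/mol.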